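`c1ccc([C:2]#[N+:6][N-:8][C:4](c2ccncc2)=[O:7])cc1`

As drawn, a phenyl ring sits on C2, and a pyridine ring, bound through the carbon opposite its nitrogen, sits on C4, in the reaction `c1ccc([C:2]#[N+:6][N-:8][C:4](c2ccncc2)=[O:7])cc1>>c1ccc(-[c:2]2[o:7][c:4](-c3ccncc3)[n:8][n:6]2)cc1`. The drawing gives connectivity and formal charges alone, and what it offers is read here on those terms. The reactant is a single molecule, with no second partner on the left of the arrow. Its reacting atoms form an unbranched chain of five, C2, N6, N8, C4 and O7, with C2 at one end and O7 at the other. C2 is triply bonded to N6, which carries a formal positive charge. N8, next along the chain, carries a formal negative charge and links N6 to C4. C4 is a carbonyl carbon, double bonded to O7, and it holds the pyridine ring. C2-O7 forms and joins the two ends of the chain. In the same step, C2-N6 drops from a triple to a double bond, C4-O7 drops to a single bond, and N8-C4 rises to a double bond. The product is a neutral molecule with a new five-membered ring of two carbons, two nitrogens and one oxygen. In that ring, O7 now bridges C2 and C4, and the formal charges on N6 and N8 are gone.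

For this reaction's class there is a card (a summary in numbers, counted over reactions of one class), made from 36 reactions that we computed ourselves; as drawn, each is a ring closure of an N-acyl nitrile imine to a 1,3,4-oxadiazole; all of them start from a nitrile imine with a carbon-bound group on the nitrile carbon and an acyl, methoxycarbonyl, dimethylcarbamoyl or (methylthio)carbonyl group on the end nitrogen. At ωB97M-V/def2-TZVP//B3LYP-D3(BJ)/def2-SVP in the gas phase, all energies are electronic; a barrier counts from the minimum at the reactant end of the path. The card's barriers: median 5.1 kcal/mol; eight in ten from 4.8 kcal/mol to 5.7 kcal/mol. On its own members, one left out at a time, the card's estimate errs by 0.4 kcal/mol on the mean and stays within two kcal/mol for 100% of them. The estimate for this reaction is 5.1 kcal/mol: the median of the members beside it. This reaction's calculated barrier is 5.3 kcal/mol. This reaction's barrier falls inside the span of eight of ten of the card's barriers. Estimate and calculation lie 0.2 kcal/mol apart, the estimate too low; on the mean the card errs by 0.4 kcal/mol, so this miss is the smaller. At the saddle point, C2-O7 measures 2.28 Å to 2.31 Å in eight of ten of the card's reactions, 2.30 Å by the card's estimate and 2.30 Å in the calculation.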